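Read from the drawn structures of `CC[N:2]=[N+:6]=[N-:3].COC(=O)[C:8]#[C:1]C(F)(F)F>>CC[n:2]1[n:6][n:3][c:1](C(F)(F)F)[c:8]1C(=O)OC`, an ethyl group sits on N2 of the azide, and the two alkyne carbons carry a methyl ester group on C8 and a trifluoromethyl group on C1. As drawn, from left to right, this step is a 1,3-dipolar cycloaddition of an azide to an alkyne.

The azide is a chain of three nitrogen atoms, with N2 at one end, N6 in the middle and N3 at the other end. N2 is bonded to the methylene carbon of the ethyl group, and N3 bears no substituent. As drawn, N6 has a formal positive charge, N3 has a formal negative charge, and N6-N3 is a double bond. The second molecule is an alkyne with a substituent at each end and no hydrogen on either carbon, and C8-C1 is drawn as a triple bond. C8 is attached to the carbonyl carbon of the ester group, which also bears a doubly bonded oxygen and a methoxy oxygen. C1 is attached to the carbon that holds the three fluorine atoms.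

Two bonds form, and each joins one end of the azide chain to one alkyne carbon. N2-C8 is the new bond between the nitrogen bearing the ethyl group and the carbon bearing the ester group. N3-C1 is the new bond between the unsubstituted end nitrogen and the carbon bearing the trifluoromethyl group. No bond breaks as drawn, and all atoms of both molecules end up in a single product.

That product contains a new five-membered ring of N2, N6, N3, C1 and C8, with N6-N3 and C8-C1 as ring bonds. N2 bears the ethyl group and the new bond to C8, C8 bears the ester group, and C1 bears the trifluoromethyl group and the new bond to N3. The formal charges of the azide are gone.

Both barriers count from the separated molecules, at B3LYP-D3(BJ)/def2-SVP, with geometries and harmonic frequencies of that level, as ideal gases at 298.15 K and 1 atm each; in this class two molecules meet at the saddle point. Added here are the changes in zero-point energy and thermal enthalpy and the entropy term, which is minus the temperature times the change in entropy. This reaction's barrier: 6.4 kcal/mol in electronic energy, 21.8 kcal/mol in free energy; the correction is +15.4 kcal/mol. Two molecules become one unit at the saddle point, so free motion turns into vibration: the entropy term alone comes to +15.1 kcal/mol. 132 reactions of the class are counted: their median correction is +12.4 kcal/mol, and four of five run from +11.5 kcal/mol to +14.1 kcal/mol; here it lies over that range. A margin of 1.7 kcal/mol around the electronic barrier plus 12.4 kcal/mol took in at least four in five of these reactions: keep it for a further reaction. Here: 6.4 kcal/mol plus 12.4 kcal/mol makes 18.8 kcal/mol, against 21.8 kcal/mol computed: 3.0 kcal/mol apart, outside the margin.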